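The forecaster thought at once of a six-centre fragmentation when it saw the structures. Let us put the reactant on the board, `C=[CH:7][CH2:4][O:5][N:2](C)[NH2:3]`, and beside it the three products, `[O:5]=[CH2:4]`, `[H]/[N:3]=[N:2]/C` and `C=[CH2:7]`. We read the drawing ourselves. H3 sits on N3, N3 is bonded to N2, N2 to O5, O5 to C4, and C4 to C7. Between the two drawings C7-H3 forms. N3-H3 breaks, N2-O5 breaks, and C4-C7 breaks. The reacting atoms make a ring of six at the saddle point.

Now the reasoning from the structures alone. The forecaster reasoned that a ring of this size would let the hydrogen transfer and the cleavages of the heavy-atom frame run as one event. It judged the nitrogen-oxygen bond to be weak, and it judged the new nitrogen-nitrogen double bond and the new carbonyl group to be strong. The forecaster concluded that the balance of bond energies should release a great deal of energy. On the look of the saddle point, the forecaster inferred that such a balance would make the transition state early. It pictured the hydrogen as only partly handed over, and it expected C4-C7 to be stretched rather than broken in the middle. For the height, the forecaster argued that a hydrogen shift to an unactivated vinyl carbon should cost something, and it thought that the weak nitrogen-oxygen bond would bring that cost down. From the same picture the forecaster guessed a length for C4-C7 and a length for C7-H3 at the saddle point.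

We turn to the geometry. What do the four bonds look like at the saddle point? The calculation gives 1.46 Å for C7-H3 and 1.19 Å for N3-H3 and 2.22 Å for N2-O5 and 1.99 Å for C4-C7 at the transition state.

Lengths alone do not tell us how far each bond has come, so we need bond orders, and a word on what they mean here: the charges are IAO charges and the bond orders are of Wiberg's kind, in the IAO basis, at B3LYP-D3(BJ)/def2-SVP on the data set's geometries. For the heavy-atom frame, the calculation finds that the bond order of C4-C7 at the transition state, 0.50, is larger than that of N2-O5, 0.22. As shares of the whole change, N2-O5 has made 77% of its change in bond order at the transition state, and C4-C7 has made 51% of its change in bond order. For the bonds to the hydrogen, N3-H3 has made 37% of its change in bond order, and C7-H3 has made 32% of its change in bond order. Setting the nitrogen-oxygen bond against the new bond to hydrogen, at the transition state, C7-H3 is less advanced than N2-O5. Across the set, the four forming and breaking bonds have made 49% of their change in bond order on average at the transition state, and the calculation gives a synchronicity of 0.80 at the transition state. The bonds that stay in the products are also worth a look: the calculation gives a bond order of 1.63 for N2-N3 at the transition state and a bond order of 1.49 for C4-O5. Where does the charge sit in the ring? The calculation puts a charge of -0.49 e on O5 and a charge of -0.30 e on C7.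

Now we need energies, and we fix the convention once: energies are given in electronic energy at B3LYP-D3/TZVP in the gas phase, unless something else is named, and a barrier is counted from the reactant as the data set optimised it on its own. The energies are the RGD1 data set's own, at B3LYP-D3/TZVP; the set assigned the saddle point to this reaction with a trained classifier and reports no path followed from it at a DFT level; bond orders and charges are ours, at B3LYP-D3(BJ)/def2-SVP on the data set's geometries. For the climb from the reactant, the calculation gives a barrier of 53.2 kcal/mol in electronic energy at B3LYP-D3/TZVP in the gas phase (above the reactant as the data set optimised it on its own). For the balance between the two sides, it gives a reaction energy of 9.6 kcal/mol in electronic energy at B3LYP-D3/TZVP in the gas phase (between the molecules of the two sides, each as the data set optimised it on its own). For the way back, it gives a 43.6 kcal/mol reverse barrier in electronic energy at B3LYP-D3/TZVP in the gas phase (above the separate products, each as the data set optimised it on its own).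

That leaves the guesses, one at a time. On the height: the blind forecast of 30.0 kcal/mol for the barrier in electronic energy at B3LYP-D3/TZVP in the gas phase (above the reactant as the data set optimised it on its own) came out 23.2 kcal/mol too low. On the look of the saddle point: the blind forecast that the transition state would be early does not hold: this is a central transition state. On the new bond to hydrogen: the blind forecast of 1.55 Å for C7-H3 at the transition state came out 0.09 Å too long, which counts as a hit. On the carbon-carbon bond: the forecast of 1.95 Å for C4-C7 came out 0.04 Å too short, which counts as a hit.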